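I start from the reaction as drawn: `FC(F)(F)[C:7]([CH:4]=[CH2:8])=[CH2:3].COC(=O)[C:9](F)=[CH2:5]>>COC(=O)[C@:9]1(F)[CH2:8][CH:4]=[C:7](C(F)(F)F)[CH2:3][CH2:5]1`. On the diene `[CH2:8]=[CH:4][C:7](=[CH2:3])C(F)(F)F`, the trifluoromethyl group sits on C7, an inner carbon. C4, the other inner carbon, carries only hydrogen. C3 and C8 are the methylene ends. On the dienophile `[CH2:5]=[C:9](F)C(=O)OC`, a fluorine and the ester group both sit on C9. C5 is a methylene end.

Now the bonds. C8-C9 forms. C3-C5 forms. These two new bonds close a ring of six atoms: C9, C8, C4, C7, C3 and C5. C4-C7 rises to a double bond. C8-C4, C7-C3 and C9-C5 each drop to a single bond. I commit to that picture.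

The step drawn here, read from left to right, is a Diels-Alder reaction.

How high should the climb be? The forecaster reasoned that the trifluoromethyl group would dampen the donor character of the diene. It reasoned that the pairing would then be less well matched than with a plain diene and that the barrier would lift a little. The fluorine on C9 was thought to slow the dienophile somewhat.

And the far end of the path? The forecaster reasoned that trading two pi bonds for two sigma bonds would be strongly downhill. It thought that moving the fluorine and the ester onto a saturated carbon would be favorable.

Now I need numbers, and I fix the terms. Energies are given in electronic energy at ωB97M-V/def2-TZVP//B3LYP-D3(BJ)/def2-SVP in the gas phase and a barrier is counted from the separated molecules, unless something else is named. The calculation gives a 17.2 kcal/mol barrier at ωB97M-V/def2-TZVP//B3LYP-D3(BJ)/def2-SVP in the gas phase, in electronic energy, above the separated molecules. The blind forecast of 24.0 kcal/mol for the barrier in electronic energy above the separated molecules at ωB97M-V/def2-TZVP//B3LYP-D3(BJ)/def2-SVP in the gas phase lies 6.8 kcal/mol over the calculated value.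

Next question: where does the count start? The two partners can stand apart, or they can sit in a complex. From the complex, the same saddle point stands at a 20.2 kcal/mol barrier at ωB97M-V/def2-TZVP//B3LYP-D3(BJ)/def2-SVP in the gas phase, in electronic energy, above the complex of the two partners. I can also compare the two zeros at the level of the geometries. Counted from the complex of the two partners the barrier in electronic energy at B3LYP-D3(BJ)/def2-SVP in the gas phase is 4.6 kcal/mol higher than counted from the separated molecules. One caution: in a basis of this size each partner borrows the other's basis functions once the two are close, which lowers the complex and the transition state by a few kcal/mol against the separated molecules (basis-set superposition).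

Now the method. I keep every structure and change only the level. With the saddle point and the minima on both sides kept as optimised at B3LYP-D3(BJ)/def2-SVP, the barrier in electronic energy above the separated molecules in the gas phase comes to 10.2 kcal/mol at B3LYP-D3(BJ)/def2-SVP, 13.7 kcal/mol at M06-2X/6-31G(d), 16.4 kcal/mol at ωB97X-D/6-311+G(d,p), 17.8 kcal/mol at ωB97X-D/def2-TZVP and 17.2 kcal/mol at ωB97M-V/def2-TZVP. I take the shifts one at a time. With B3LYP-D3(BJ)/def2-SVP as the reference, M06-2X/6-31G(d)//B3LYP-D3(BJ)/def2-SVP gives a barrier, counted from the separated molecules, that is 3.5 kcal/mol higher, in electronic energy in the gas phase. Next, with B3LYP-D3(BJ)/def2-SVP as the reference, ωB97X-D/6-311+G(d,p)//B3LYP-D3(BJ)/def2-SVP gives a barrier, counted from the separated molecules, that is 6.2 kcal/mol higher, in electronic energy in the gas phase. Then the larger basis: with B3LYP-D3(BJ)/def2-SVP as the reference, ωB97X-D/def2-TZVP//B3LYP-D3(BJ)/def2-SVP gives a barrier, counted from the separated molecules, that is 7.6 kcal/mol higher, in electronic energy in the gas phase.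

That leaves where the step leads. The step has a reaction energy of -49.7 kcal/mol at ωB97M-V/def2-TZVP//B3LYP-D3(BJ)/def2-SVP in the gas phase, in electronic energy, between the minima at the two ends of the path. I also note a reaction energy of -46.7 kcal/mol at B3LYP-D3(BJ)/def2-SVP in the gas phase, in electronic energy, between the minima at the two ends of the path. The calculation adds a reaction energy of -52.6 kcal/mol at ωB97M-V/def2-TZVP//B3LYP-D3(BJ)/def2-SVP in the gas phase, in electronic energy, between the separate, relaxed molecules of the two sides. The blind forecast of -40.0 kcal/mol for the reaction energy in electronic energy between the separate, relaxed molecules of the two sides at ωB97M-V/def2-TZVP//B3LYP-D3(BJ)/def2-SVP in the gas phase lies 12.6 kcal/mol over the calculated value.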